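Which groups sit on or next to the reacting atoms can be read straight off the reaction as drawn: `CC(=O)[N-:5][N+:1](C)=[CH2:2].C[Se][CH:4]=[CH2:9]>>C[Se][C@@H:4]1[N:5](C(C)=O)[N:1](C)[CH2:2][CH2:9]1`. As drawn, from left to right, this step is a 1,3-dipolar cycloaddition of an azomethine imine to an alkene.

What does the azomethine imine `CC(=O)[N-:5][N+:1](C)=[CH2:2]` carry at its reacting atoms? N5 bears the acetyl group, joined through its carbonyl carbon, and a formal negative charge. N1 bears a methyl group and a formal positive charge; it is joined to N5 by a single bond and to C2 by a double bond. C2 is a methylene end, with two hydrogens and no other substituent.

What does the alkene `C[Se][CH:4]=[CH2:9]` carry? Its double bond joins C4 and C9. C4 bears one hydrogen and a selenium atom, and that selenium bears a methyl group. C9 is a methylene end with two hydrogens. The selenium therefore sits directly on one alkene carbon and next to the other.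

Which atoms of the two partners meet? The labels pair the two methylene ends, and they pair the nitrogen that bears the acetyl group with the carbon that bears selenium. C2-C9 forms between the methylene ends. N5-C4 forms between that nitrogen and that carbon.

What becomes of the two double bonds? C2-N1 drops to a single bond. C9-C4 drops to a single bond. Both partners keep all their atoms, and the two nitrogens stay joined to each other.

What does the product `C[Se][C@@H:4]1[N:5](C(C)=O)[N:1](C)[CH2:2][CH2:9]1` look like? It holds a ring of five atoms: C4 is bonded to N5, N5 to N1, N1 to C2, C2 to C9, and C9 to C4. N5 keeps its acetyl group and N1 its methyl group, and both nitrogens are drawn without a formal charge. C2 and C9 are ring methylene groups. C4 keeps its hydrogen and its selenium with the methyl group, and it is the one atom drawn with a set configuration.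

What shape does the transition state of this step have? It is exo.

How far a bond has come means the share that it has made of its change in Wiberg bond order between the path's two ends; energies are electronic, at B3LYP-D3(BJ)/def2-SVP, in the gas phase, counted from the complex of the two partners. The step has a barrier of 10.5 kcal/mol and a reaction energy of -39.7 kcal/mol. The saddle point has C2-C9 at 2.13 Å (bond order 0.40) and N5-C4 at 2.45 Å (bond order 0.21).

On the mean the two forming bonds have come 30% of their way at the saddle point; the 120 steps of its class computed alike show a median of 31%, eight of ten between 27% and 34%: this step lies inside that span. Halved at the median of their reaction energies, -37.5 kcal/mol, these steps show a median of 31% at the saddle points of the more downhill half and of 32% in the other half: within a point of each other: in this class the two halves do not part; this step is of the more downhill half. Three classes computed alike, in the order of their median reaction energies, each with that median and with the median of how far the bonds have come at its saddle points: this step's own class, 120 steps: -37.5 kcal/mol, 31%; 37 steps of the kind a transfer of two hydrogens from formic acid to an imine, drawn as one step: -17.3 kcal/mol, 50%; 34 steps of the kind a [2+2] cycloreversion of a beta-lactam to an alkene and an isocyanate: +13.8 kcal/mol, 66%. In this step's class the bonds have come within 4 points of the class's median in eight of ten or more of the steps: so much to allow for on a next step of the class.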